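On seeing the structures, the forecaster thought of the benzene ring and what it would cost to give it up. The step as drawn runs `CC(=O)N(C)[c:6]1cc[c:3]([O:5][CH2:2][CH:9]=[CH2:7])[cH:1][cH:8]1>>CC(=O)N(C)[C:6]1=[CH:8][C@H:1]([CH2:7][CH:9]=[CH2:2])[C:3](=[O:5])C=C1`. The step drawn here, read from left to right, is a Claisen-type [3,3]-sigmatropic rearrangement of an allyl vinyl or allyl aryl ether, sulfide or amine.

Take the drawing from the left. O5 links ring carbon C3 to the allyl chain, whose carbons run C2, C9, C7, with C2 on the oxygen and C7 at the free end of the double bond. C1 is the ring carbon next to C3. C6 stands opposite C3 across the ring and bears the nitrogen of an acetamide group, and that nitrogen also carries a methyl group. On the right of the arrow, C1-C7 forms and O5-C2 breaks. C3-O5 rises to a double bond, C2-C9 rises to a double bond, and C9-C7 drops to a single bond. C1 keeps its hydrogen and now carries the allyl chain through C7.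

The forecaster reasoned that the lost stability of the ring and the weakened carbon-oxygen bond would be the main costs. The acetamide nitrogen should help the attack at C1 a little. A boat path should also cost more than a chair path. From these costs the forecaster inferred a figure for the barrier. For the geometry, the forecaster pictured a stretched carbon-oxygen bond and a forming carbon-carbon bond that was still long. A boat should be a bit looser than a chair. The forecaster guessed a value for each of the two distances. The forecaster reasoned that the disrupted ring and the less stable product should pull the transition state toward the product side, while the long forming bond should hold it back; it concluded that the transition state would be central.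

Now for the climb itself. Here the level is ωB97M-V/def2-TZVP//B3LYP-D3(BJ)/def2-SVP in the gas phase, energies are told in free energy (low modes after Grimme, 1 M) and a barrier is measured from the minimum at the reactant end of the path, save where something else is named. On the geometries optimised at B3LYP-D3(BJ)/def2-SVP, the saddle point's and those of the minima on both sides, the barrier in free energy (low modes after Grimme, 1 M) above the minimum at the reactant end of the path in the gas phase comes to 36.5 kcal/mol at B3LYP-D3(BJ)/def2-SVP, 43.6 kcal/mol at M06-2X/6-311+G(d,p), 45.1 kcal/mol at M06-2X/def2-TZVP, 40.4 kcal/mol at PBE0-D3(BJ)/def2-SVP and 43.8 kcal/mol at ωB97M-V/def2-TZVP. The blind forecast of 33.5 kcal/mol for the barrier in free energy (low modes after Grimme, 1 M) above the minimum at the reactant end of the path at ωB97M-V/def2-TZVP//B3LYP-D3(BJ)/def2-SVP in the gas phase proved 10.3 kcal/mol too low. The step as a whole comes with a reaction energy that comes to 10.1 kcal/mol between the minima at the two ends of the path, in free energy (low modes after Grimme, 1 M) at ωB97M-V/def2-TZVP//B3LYP-D3(BJ)/def2-SVP in the gas phase.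

Next, the geometry of the saddle point. The six atoms of the ring in which the bonds form and break lie roughly as in the boat form of cyclohexane. For the new bond, the product end of the path brings a C1-C7 distance of 1.57 Å at the product end of the path, and the optimised saddle point has a C1-C7 distance of 2.27 Å at the transition state. The forecast of 2.25 Å for C1-C7 proved 0.02 Å too short, which counts as a hit. The ether bond starts with an O5-C2 distance of 1.42 Å at the reactant end of the path, and the saddle point has an O5-C2 distance of 2.22 Å at the transition state. The forecast of 2.05 Å for O5-C2 proved 0.17 Å too short.

How far have the bonds come? The bond orders are of Wiberg's kind, in the IAO basis and the charges are IAO charges, at B3LYP-D3(BJ)/def2-SVP. The saddle point shows a bond order of 0.34 for C1-C7 at the transition state and a bond order of 0.24 for O5-C2. Along the allyl chain there is a bond order of 1.54 for C2-C9 and a bond order of 1.42 for C9-C7. The oxygen's link to the ring has a bond order of 1.48 for C3-O5. The ring carbons show a bond order of 1.17 for C1-C3, a bond order of 1.28 for C1-C8 and a bond order of 1.53 for C8-C6.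

Charge is worth a look at the two ends of the breaking bond. On the oxygen, the path opens with -0.33 e on O5 at the reactant end of the path and arrives at -0.45 e on O5 at the transition state. The carbon of that bond shows -0.04 e on C2 at the reactant end of the path and -0.16 e on C2 at the transition state.

Put as progress, C1-C7 stands at 36% of its change in bond order, and O5-C2 stands at 75% of its change in bond order. The two forming and breaking bonds have made 56% of their change in bond order on average, with a synchronicity of 0.65 at the transition state. The path has a single stage, and along the path O5-C2 changes before C1-C7.

That leaves the place of the saddle point on the path. The blind forecast that the transition state would be central holds: this is a central transition state.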